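The bonds to be made and those to be reduced from double to single are named by the atom labels in `C[C:8](C)=[C:2]=O.CC(C)[CH:1]=[C:7]=O>>CC(C)[C@@H:1]1[C:2](=O)[C:8](C)(C)[C:7]1=O`. The step drawn here, read from left to right, is a [2+2] cycloaddition of two ketenes to a cyclobutane-1,3-dione. One partner, `C[C:8](C)=[C:2]=O`, is a ketene with two methyl groups on C8, which therefore bears no hydrogen. C8 is double-bonded to C2, and C2 is double-bonded to its oxygen, so C2 carries no substituent other than that oxygen. The other partner, `CC(C)[CH:1]=[C:7]=O`, is a ketene with an isopropyl group and one hydrogen on C1. C1 is double-bonded to C7, and C7 is double-bonded to its oxygen, so C7 likewise bears neither hydrogen nor alkyl group. Each partner therefore brings one alkyl-bearing carbon, C8 or C1, and one central carbon bonded to oxygen, C2 or C7. Neither partner holds any heteroatom beyond that one oxygen. The two bonds that form pair these atoms crosswise. C8-C7 forms between the dimethyl-bearing carbon of one ketene and the central carbon of the other. C2-C1 forms between the central carbon of the dimethyl ketene and the isopropyl-bearing carbon of its partner. C8-C2 drops to a single bond, and C1-C7 drops to a single bond. The carbon-oxygen double bonds at C2 and C7 are drawn unchanged on both sides, and the hydrogen on C1 stays on C1. The product `CC(C)[C@@H:1]1[C:2](=O)[C:8](C)(C)[C:7]1=O` holds a new four-membered carbon ring, with the atoms in the sequence C1, C2, C8, C7. C2 and C7 are now ring ketone carbons standing opposite each other, C8 bears its two methyl groups, and C1 bears the hydrogen and the isopropyl group. Counted from the separated molecules: electronic energies, gas phase, geometries from B3LYP-D3(BJ)/def2-SVP throughout. This step's barrier is 16.5 kcal/mol at M06-2X/def2-TZVP and 15.2 kcal/mol at ωB97M-V/def2-TZVP: it moves by -1.3 kcal/mol. Among the 99 steps of its class computed alike the median move is -0.4 kcal/mol; between -1.3 kcal/mol and +0.2 kcal/mol lie eight of ten: this step lies at the lower edge of that span. A small median move, -0.4 kcal/mol: on a next step of this class computed alike allow for 0.9 kcal/mol around the barrier at M06-2X/def2-TZVP with the median added: so near the sum came to the barrier at ωB97M-V/def2-TZVP in eight of ten or more of these steps. Tried on this step: 16.1 kcal/mol expected, 15.2 kcal/mol found at ωB97M-V/def2-TZVP: off by 0.9 kcal/mol, inside the allowance.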